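`COC[C:6](=[O:8])[N:5](C)[Si:7](C)(C)C>>COC/[C:6]([O:8][Si:7](C)(C)C)=[N:5]\C`

`C[N:5]([C:6](C(F)F)=[O:8])[Si:7](C)(C)C>>C/[N:5]=[C:6](\C(F)F)[O:8][Si:7](C)(C)C`

The two reactions drawn here belong to one class: read from left to right, each is a 1,3-shift of a silyl group from nitrogen to oxygen.

In both reactions the reactant is an amide: C6 is the carbonyl carbon, O8 its oxygen and N5 its nitrogen, and N5 carries a methyl group as well as a trimethylsilyl group, whose silicon is Si7. Each reaction involves one molecule, with no second reagent drawn. Si7-O8 forms and Si7-N5 breaks. N5-C6 rises to a double bond and C6-O8 drops to a single bond. The methyl group on N5 and the three methyl groups on Si7 are the same in both members and stay in place. The one group that is changed stands on C6. In the methoxymethyl member it is a methoxymethyl group, a methylene carbon joined to C6 and bearing a methoxy oxygen. In the difluoromethyl member it is a difluoromethyl group, a carbon joined to C6 and bearing two fluorine atoms and one hydrogen. C6 is the atom between N5 and O8, and it is neither end of the bond that forms nor of the bond that breaks. Each product is a silyl imidate, with the trimethylsilyl group on O8 and the changed group still on C6.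

The geometries come from the gas phase for both media; two barriers that lie 1.0 kcal/mol or less apart count as too close to call; every barrier below is an electronic energy at B3LYP-D3(BJ)/def2-SVP; the zero of both barriers is the reactant at its lowest located minimum.

In the gas phase the barrier is 17.9 kcal/mol for the methoxymethyl member and 20.5 kcal/mol for the difluoromethyl member: the two lie 2.6 kcal/mol apart, and the methoxymethyl member has the lower barrier.

The methoxymethyl member comes to a barrier of 18.3 kcal/mol in a conductor-like polarizable continuum model of toluene, the difluoromethyl member to one of 21.0 kcal/mol, a gap of 2.7 kcal/mol with the methoxymethyl member as the lower.

From the gas phase to the conductor-like model of toluene the methoxymethyl member's barrier moves by +0.4 kcal/mol and the difluoromethyl member's by +0.5 kcal/mol; the difluoromethyl member's barrier less the methoxymethyl member's makes a gap of +2.6 kcal/mol before the change and of +2.7 kcal/mol after, a move of 0.1 kcal/mol.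

With 244 pairs of 171 reactions of this class counted, the same change of medium moves a barrier by 0.4 kcal/mol in the median and a pair's gap by 0.1 kcal/mol, sizes without sign; eight of ten gaps move by 0.3 kcal/mol or less; among the 162 pairs with a called gap in the gas phase the order is the same in the conductor-like model of toluene for 155, the other way round for none and too close to call for 7; this pair is among those counted.

When a further pair of the class is taken up, the estimate of the gap in the conductor-like model of toluene is the gap in the gas phase, to within 0.3 kcal/mol in eight cases of ten; against a gap's 0.1 kcal/mol, a barrier's own median move is 0.4 kcal/mol: twice as much or more; these numbers leave aside how near the continuum model comes to the truth.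

This pair's gap moves by 0.1 kcal/mol, within the allowance of 0.3 kcal/mol; and the order stands: the lower barrier is the methoxymethyl member's in the gas phase and in the conductor-like model of toluene.

How often such an estimate holds was counted on some computed cases of the class; for further cases it may hold less often.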